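`C[c:9]1[cH:7][c:2](O)[nH][cH:1]1`

The two reactions differ in one group only: the atom C1 carries a hydrogen in `C[c:9]1[cH:1][nH][c:2](O)[cH:7]1` and a methyl group in `C[c:9]1[cH:7][c:2](O)[nH][c:1]1C`. Everything else in the five-membered ring is kept, namely the ring nitrogen with its hydrogen, the hydroxyl group on C2 and the methyl group on C9. The labelled reaction of the hydrogen member is `C[c:9]1[cH:7][c:2](O)[nH][cH:1]1>>C[C:9]1=[CH:7][C@@:2]2(O)N[C@@H:1]12`, that of the methyl member `C[c:9]1[cH:7][c:2](O)[nH][c:1]1C>>C[C:9]1=[CH:7][C:2]2(O)N[C:1]12C`.

As drawn, C2 and C1 are the two ring carbons flanking the nitrogen. The bond C2-C1 forms across the ring, and with the nitrogen it closes a ring of three atoms, fused to the four-membered carbon ring that remains in `C[C:9]1=[CH:7][C@@:2]2(O)N[C@@H:1]12` and `C[C:9]1=[CH:7][C:2]2(O)N[C:1]12C`. The varied group stands directly on an atom that receives a new bond. C2, the other end of that bond, is unchanged between the members.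

Three questions are open. How high is the barrier of each member, and how far apart do the two lie? What charge sits on the two ends of the new bond at the saddle point? Where does each step end?

For the energies, the level is ωB97M-V/def2-TZVP//B3LYP-D3(BJ)/def2-SVP in the gas phase and the energies are given in electronic energy, unless something else is named; a barrier is counted from the minimum at the reactant end of the path. On the barriers, the calculation gives that the barrier in electronic energy above the minimum at the reactant end of the path at ωB97M-V/def2-TZVP//B3LYP-D3(BJ)/def2-SVP in the gas phase of the methyl member and that of the hydrogen member lie 1.0 kcal/mol apart, which counts as about the same.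

The transition states can now be examined one at a time. For the terms used, the bond orders are of Wiberg's kind, in the IAO basis and the charges are IAO charges, at B3LYP-D3(BJ)/def2-SVP. The substituted atom is the place to begin. According to the calculation, the charge on C1 at the transition state of the hydrogen member, -0.25 e, is more negative than that at the transition state of the methyl member, -0.05 e. The partner atom of the new bond comes next, and there the calculation finds that the charge on C2 at the transition state of the hydrogen member, 0.44 e, and that at the transition state of the methyl member, 0.43 e, are about the same.

Where along the path does each saddle point lie? By the calculation's measure, the transition state of the hydrogen member is central, while the transition state of the methyl member is early. Whether these two saddle points are to be counted as one and the same is left to the reader, who has the charges and positions at hand.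

There remains the end point of the step. For the bicyclic products, the calculation gives that the reaction energy in electronic energy between the minima at the two ends of the path at ωB97M-V/def2-TZVP//B3LYP-D3(BJ)/def2-SVP in the gas phase for the methyl member, 69.3 kcal/mol, is lower than that for the hydrogen member, 71.1 kcal/mol.

Finally, the barriers may be viewed at the level of the geometries themselves. There the calculation gives a barrier of 96.5 kcal/mol in electronic energy above the minimum at the reactant end of the path at B3LYP-D3(BJ)/def2-SVP in the gas phase for the hydrogen member. Its counterpart is a barrier of 95.1 kcal/mol in electronic energy above the minimum at the reactant end of the path at B3LYP-D3(BJ)/def2-SVP in the gas phase for the methyl member.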